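`O=c1o[cH:7][c:1](C(F)(F)F)[cH:2][cH:3]1.O=[N+]([O-])c1ccc([C:4]#[CH:6])cc1>>O=C1O[C@H:7]2[C:1](C(F)(F)F)=[CH:2][C@@H:3]1[C:4](c1ccc([N+](=O)[O-])cc1)=[CH:6]2`

`O=c1o[cH:7][c:1](C(F)(F)F)[cH:2][cH:3]1.[CH:4]#[CH:6]>>O=C1O[C@@H:7]2[C:1](C(F)(F)F)=[CH:2][C@H:3]1[CH:4]=[CH:6]2`

Each of the two reactions drawn here, read from left to right, is a Diels-Alder reaction of a 2-pyrone with an alkyne.

One thing differs between the two drawings: the group on C4 of the alkyne is a 4-nitrophenyl ring in the 4-nitrophenyl member and a plain hydrogen in the hydrogen member. The pyrone `O=c1[cH:3][cH:2][c:1](C(F)(F)F)[cH:7]o1` is common to both. It is a six-membered ring of one oxygen, a carbonyl carbon and four carbons, which run C3, C2, C1, C7 from the carbonyl carbon round to the ring oxygen. C1 carries a trifluoromethyl group, and these four carbons serve as the diene. In the hydrogen member the alkyne is acetylene. In the 4-nitrophenyl member it is a terminal alkyne with a benzene ring on C4 and a nitro group para to the triple bond. C6 carries hydrogen in both.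

Two bonds form in each reaction, C3-C4 and C7-C6, and no bond breaks. C1-C7 and C3-C2 drop to single bonds, C2-C1 rises to a double bond, and the triple bond C4-C6 becomes a double bond. The changed group sits directly on a reacting atom. That atom is C4, one end of the new bond C3-C4.

Each product is a bridged bicyclic lactone. C3 and C7 are the bridgeheads, joined by three two-atom bridges: the lactone unit, the double bond C2-C1 with its trifluoromethyl group, and the double bond C4-C6, which keeps the changed group on C4.

For either member a barrier is the height above the separated molecules; the numbers compared are barriers at B3LYP-D3(BJ)/def2-SVP in the gas phase; each structure is optimised at B3LYP-D3(BJ)/def2-SVP, and the harmonic frequencies are computed on it at the same level; at 1.0 kcal/mol or less a gap counts as too close to call; a free energy here means 298.15 K and an ideal gas at 1 atm for every molecule; the free energy, unlike the electronic energy, counts that two separate molecules give up free motion to reach one saddle point.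

In electronic energy the calculation gives 15.9 kcal/mol for the 4-nitrophenyl member and 18.4 kcal/mol for the hydrogen member, a gap of 2.5 kcal/mol with the 4-nitrophenyl member as the lower.

The 4-nitrophenyl member's barrier stands at 28.2 kcal/mol and the hydrogen member's at 29.3 kcal/mol in free energy: the 4-nitrophenyl member has the lower barrier, by 1.1 kcal/mol.

With the change of the kind of energy the 4-nitrophenyl member's barrier moves by +12.3 kcal/mol and the hydrogen member's by +10.9 kcal/mol; with its sign, as the hydrogen member's barrier less the 4-nitrophenyl member's, the gap reads +2.5 kcal/mol and then +1.1 kcal/mol: a move of 1.4 kcal/mol.

With 533 pairs of 315 reactions of this class counted, the same change of the kind of energy moves a barrier by 13.3 kcal/mol in the median and a pair's gap by 0.6 kcal/mol, sizes without sign; eight of ten gaps move by 1.9 kcal/mol or less; of the 344 pairs whose gap is called in electronic energy, the order in free energy is the same in 265, the reverse in 4 and too close to call in 75; the count takes in this pair too.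

Should a further pair of this class come up, take the gap in electronic energy as the estimate of the gap in free energy, usually to within 1.9 kcal/mol; against a gap's 0.6 kcal/mol, a barrier's own median move is 13.3 kcal/mol: twice as much or more; what is counted is what the change of the kind of energy does to a pair's gap, not the error of the harmonic treatment.

The gap of this pair moves by 1.4 kcal/mol, which lies within the 1.9 kcal/mol that covers eight cases of ten; and the order stands: the lower barrier is the 4-nitrophenyl member's in electronic energy and in free energy.

How often such an estimate holds was counted on some computed cases of the class; for further cases it may hold less often.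

On the same geometries the more reliable ωB97M-V/def2-TZVP gives electronic barriers of 22.8 kcal/mol for the 4-nitrophenyl member and 22.6 kcal/mol for the hydrogen member. By those values the two barriers are too close to rank. In free energy, by the same corrections as above, they become 35.1 kcal/mol for the 4-nitrophenyl member and 33.5 kcal/mol for the hydrogen member, so there the hydrogen member has the lower barrier, the reverse of the order found above.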